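Take the reactant end of the path, where every bond still stands as drawn in the bicyclic lactone. The whole step, with labels on its atoms, is `C[C@]1(c2ccc(F)cc2)C[C@@H:8]2[C:1](=O)[O:5][C@H:9]1[CH:2]=[CH:3]2>>O=[C:1]=[O:5].C[C@]1(c2ccc(F)cc2)C[CH:8]=[CH:3][CH:2]=[CH:9]1`. As drawn, from left to right, this step is a retro-Diels-Alder loss of carbon dioxide from the bicyclic adduct of a 2-pyrone and an alkene.

The reactant, `C[C@]1(c2ccc(F)cc2)C[C@@H:8]2[C:1](=O)[O:5][C@H:9]1[CH:2]=[CH:3]2`, has two bridgeheads, C8 and C9, and each of them carries one hydrogen. Three bridges of two atoms run between them. One bridge is the lactone unit: C1 is the carbonyl carbon and is bonded to C8, while O5 is the ring oxygen and is bonded to C9. The second bridge is the alkene, in which C3 is bonded to C8 and C2 is bonded to C9. The third bridge is saturated: a methylene carbon stands on C8, and a quaternary carbon stands on C9. Any two of the bridges close a six-membered ring with the bridgeheads.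

The surroundings of the two bridgeheads differ as drawn. The saturated neighbour of C8 has two hydrogens and no other substituent. The saturated neighbour of C9 carries a methyl group and a para-fluorophenyl group. C1 has its carbonyl oxygen as its one substituent outside the ring.

Two bonds break, C8-C1 and C9-O5, and these are the two bonds that tie the lactone bridge to the rest of the molecule. That bridge departs as `O=[C:1]=[O:5]`, with the carbonyl oxygen still on C1, and O5-C1 rises to a double bond. The six-membered carbon ring that stays behind is the cyclohexadiene `C[C@@]1(c2ccc(F)cc2)[CH:9]=[CH:2][CH:3]=[CH:8]C1`. In it, C8-C3 rises to a double bond, C2-C9 rises to a double bond, and C3-C2 drops to a single bond. The four carbons C8, C3, C2 and C9 thus form the diene. The saturated bridge comes through with its connections unchanged: the methylene carbon stays on C8, and the quaternary carbon stays on C9 with its methyl and para-fluorophenyl groups. C8 and C9 stop being stereocentres, and the quaternary carbon remains the one stereocentre of the ring.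

Counted from the minimum at the reactant end of the path, the energies are electronic, at B3LYP-D3(BJ)/def2-SVP in the gas phase; how far a bond has come is measured by the share made of its change in Wiberg bond order from end to end of the path. 31.6 kcal/mol up to the saddle point, -9.1 kcal/mol from end to end of the path. At the saddle point C8-C1 measures 1.76 Å (bond order 0.61) and C9-O5 measures 2.23 Å (bond order 0.26). On the mean the two breaking bonds have come 53% of their way at the saddle point; the 246 steps of its class computed alike show a median of 54%, eight of ten between 53% and 55%: this step lies at the lower edge of that span, within a point of its end. Of these steps the half with a reaction energy of -9.5 kcal/mol or under has its saddle points at a median of 54%, the other half at 54%: within a point of each other: in this class the two halves do not part; this step is of the less downhill half. From class to class: of the 167 classes computed alike, the third whose median reaction energies are the most downhill (-107.9 kcal/mol to -35.0 kcal/mol) has its classes' saddle points at a median of 26%, the middle third 39%, the third at the uphill end (-7.8 kcal/mol to +38.4 kcal/mol) 51%; this step's class, at -9.5 kcal/mol, is of the middle third; for related steps textbooks know this direction, the more downhill the earlier the saddle point, as the Hammond postulate. Of every 100 steps of this step's class 0 have the bond in C8-C1's place further along at the saddle point, 100 the one in C9-O5's place, and in 0 the two are level or no call can be made; in this step C9-O5 is the further along. In this step's class the bonds have come within one point of the class's median in eight of ten or more of the steps: so much to allow for on a next step of the class. B3LYP-D3(BJ)/def2-SVP puts this step's barrier too low: on the same geometries ωB97M-V/def2-TZVP gives 38.8 kcal/mol.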